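I read the groups straight off the drawing: `C/[CH:8]=[N+:2](/C)[O-:1].CCC/[CH:6]=[CH:7]\C>>CCC[C@H:6]1[O:1][N:2](C)[C@H:8](C)[C@H:7]1C`. C8 carries a methyl group. N2 carries another methyl group, and O1 sits on N2 with the negative charge. On the alkene, C7 carries a methyl group and C6 carries a propyl chain. Two bonds must form: C8-C7 and O1-C6. C7-C6 drops to a single bond, and so does C8-N2. The drawn product ring holds five atoms: O1, N2, C8, C7 and C6.

As drawn, from left to right, this step is a 1,3-dipolar cycloaddition of a nitrone to an alkene.

I set down what a forecaster expected from these structures. The forecaster reasoned that an alkene with only alkyl groups would be an unactivated partner. It thought that both alkene carbons would bring a substituent toward the approaching dipole. It reasoned that this would add to the barrier. The forecaster argued that two new single bonds would replace two pi bonds. It reasoned that the charge separation of the nitrone would be discharged into a neutral ring. It expected the step to run downhill. It thought that the adjacent methyl groups on C7 and C8 would eat into that gain.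

Now I want numbers. The level is ωB97M-V/def2-TZVP//B3LYP-D3(BJ)/def2-SVP in the gas phase, the energies are given in electronic energy and a barrier is counted from the separated molecules, unless something else is named. The calculation puts the saddle point at a 17.9 kcal/mol barrier at ωB97M-V/def2-TZVP//B3LYP-D3(BJ)/def2-SVP in the gas phase, in electronic energy, above the separated molecules. The blind forecast of 18.0 kcal/mol for the barrier in electronic energy above the separated molecules at ωB97M-V/def2-TZVP//B3LYP-D3(BJ)/def2-SVP in the gas phase came out 0.1 kcal/mol too high, which counts as a hit.

I move the zero next, to the minimum where the partners already sit together. From there I get a 22.4 kcal/mol barrier at ωB97M-V/def2-TZVP//B3LYP-D3(BJ)/def2-SVP in the gas phase, in electronic energy, above the complex of the two partners. I check the gap between the zeros on the method of the geometry. Counted from the complex of the two partners the barrier in electronic energy at B3LYP-D3(BJ)/def2-SVP in the gas phase is 6.7 kcal/mol higher than counted from the separated molecules. One caution: in a basis of this size each partner borrows the other's basis functions once the two are close, which lowers the complex and the transition state by a few kcal/mol against the separated molecules (basis-set superposition).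

Next I keep the structures and change the method. Level after level on the same structures (the saddle point and the minima on both sides, from B3LYP-D3(BJ)/def2-SVP), the barrier in electronic energy above the separated molecules in the gas phase reads 11.7 kcal/mol at B3LYP-D3(BJ)/def2-SVP, 17.1 kcal/mol at M06-2X/6-311+G(d,p), 11.0 kcal/mol at PBE0-D3(BJ)/def2-SVP, 19.8 kcal/mol at ωB97X-D/def2-TZVP and 17.9 kcal/mol at ωB97M-V/def2-TZVP. I take the shifts one by one. With B3LYP-D3(BJ)/def2-SVP as the reference, M06-2X/6-311+G(d,p)//B3LYP-D3(BJ)/def2-SVP gives a barrier, counted from the separated molecules, that is 5.4 kcal/mol higher, in electronic energy in the gas phase. Then, with B3LYP-D3(BJ)/def2-SVP as the reference, ωB97X-D/def2-TZVP//B3LYP-D3(BJ)/def2-SVP gives a barrier, counted from the separated molecules, that is 8.1 kcal/mol higher, in electronic energy in the gas phase. Last, with B3LYP-D3(BJ)/def2-SVP as the reference, PBE0-D3(BJ)/def2-SVP//B3LYP-D3(BJ)/def2-SVP moves the barrier, counted from the separated molecules, by no more than 0.7 kcal/mol, in electronic energy in the gas phase: the two values count as about the same.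

Where does the step lead? The path ends with a reaction energy of -25.0 kcal/mol at ωB97M-V/def2-TZVP//B3LYP-D3(BJ)/def2-SVP in the gas phase, in electronic energy, between the minima at the two ends of the path. I note a reaction energy of -19.3 kcal/mol at B3LYP-D3(BJ)/def2-SVP in the gas phase, in electronic energy, between the minima at the two ends of the path. Now comes a reaction energy of -33.5 kcal/mol at ωB97M-V/def2-TZVP//B3LYP-D3(BJ)/def2-SVP in the gas phase, in electronic energy, between the separate, relaxed molecules of the two sides. For the energy of the whole step, the blind forecast of -24.0 kcal/mol for the reaction energy in electronic energy between the separate, relaxed molecules of the two sides at ωB97M-V/def2-TZVP//B3LYP-D3(BJ)/def2-SVP in the gas phase came out 9.5 kcal/mol too high.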